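Notes to self, starting from the drawing, with the groups at the reacting atoms: `Fc1ccc([NH2+:5][BH3-:4])cc1.C/[CH:8]=[N:9]/C>>Fc1ccc([NH:5][BH2:4])cc1.C[CH2:8][NH:9]C`. On the left stand two molecules, the amine borane `[BH3-:4][NH2+:5]c1ccc(F)cc1` and the imine `C/[CH:8]=[N:9]/C`. In the amine borane, N5 carries a para-fluorophenyl group, B4, H5 and one further hydrogen, and the drawing gives N5 a formal plus charge. B4 carries H4 and two further hydrogens, and it has the formal minus charge. The fluorine stands para to N5 on the ring, so it sits on none of the reacting atoms. In the imine, C8 carries a methyl group and one hydrogen, N9 carries a methyl group, and C8-N9 is drawn as a double bond. Each end of that double bond therefore holds one methyl group.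

The step drawn here, read from left to right, is a transfer of two hydrogens from an amine borane to an imine.

Now through the labels, one hydrogen at a time. H5 starts on N5 and ends on N9: H5-N5 breaks and H5-N9 forms. H4 starts on B4 and ends on C8: B4-H4 breaks and H4-C8 forms. That makes two bonds that form and two that break, all four of them bonds to hydrogen. The two hydrogens come from neighbouring atoms of the amine borane, N5 and B4, and they arrive at neighbouring atoms of the imine, N9 and C8. C8-N9 drops to a single bond. On the right, `C[CH2:8][NH:9]C` is the amine: C8 bears its methyl group, its own hydrogen and the former H4, and N9 bears its methyl group and the former H5. The other product is `[BH2:4][NH:5]c1ccc(F)cc1`: N5 keeps the para-fluorophenyl group and its one further hydrogen, B4 keeps its two further hydrogens, and the formal charges are gone. B4-N5 is drawn as a single bond on both sides of the arrow, so the drawing alone gives no change for it. The methyl groups and the fluorine carry through the step untouched. What remains to ask: where on the path from these reactants to these products does the saddle point stand, and how far have the four bonds to hydrogen come there?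

Energies are electronic, at B3LYP-D3(BJ)/def2-SVP in the gas phase, counted from the complex of the two partners; how far a bond has come means the share made of its change in Wiberg bond order between the path's two ends. 18.3 kcal/mol up to the saddle point, -21.5 kcal/mol from end to end of the path. The saddle point in numbers: H5-N9 1.12 Å (bond order 0.64), H4-C8 2.06 Å (bond order 0.10), H5-N5 1.56 Å (bond order 0.24) and B4-H4 1.28 Å (bond order 0.84). 40%: so far, on the mean, the four forming and breaking bonds have come at the saddle point; over 36 steps of the class, computed alike, the median is 38%, and the middle eight tenths run from 36% to 41%: this step lies at the upper edge of that span, within a point of its end. These steps split at their median reaction energy, -19.1 kcal/mol: the more downhill half has its saddle points at a median of 38%, the other half at 38%: within a point of each other: in this class the two halves do not part; this step is of the more downhill half. From class to class: of the 87 classes computed alike, the third whose median reaction energies are the most downhill (-107.9 kcal/mol to -31.5 kcal/mol) has its classes' saddle points at a median of 27%, the middle third 39%, the third at the uphill end (-9.5 kcal/mol to +39.7 kcal/mol) 51%; this step's class, at -19.1 kcal/mol, is of the middle third; for related steps textbooks know this direction, the more downhill the earlier the saddle point, as the Hammond postulate. Eight of ten or more of the steps of this step's class keep within 3 points of its median; allow for as much on a next step of the class.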